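`[CH2:6]=[CH2:9].N#Cc1ccc([C:3](=[O:8])[O:4][OH:7])cc1>>[CH2:6]1[CH2:9][O:7]1.N#Cc1ccc([C:3]([OH:8])=[O:4])cc1`

`NC(=O)[CH:9]=[CH2:6].N#Cc1ccc([C:3](=[O:8])[O:4][OH:7])cc1>>NC(=O)[C@H:9]1[CH2:6][O:7]1.N#Cc1ccc([C:3]([OH:8])=[O:4])cc1`

Taken from left to right as drawn, the one reaction is an epoxidation of an alkene by a peracid (the Prilezhaev reaction) and so is the other.

Both reactions have the same peracid on the left-hand side and the same carboxylic acid on the right-hand side, and in both the atoms C3, O4, O7, O8 and H7 of that peracid and the alkene carbons C6 and C9 are the ones whose bonds change. The left-hand side of each reaction holds two molecules: an alkene, with C6 and C9 joined by a double bond, and the peracid, in which C3 carries O8 as a carbonyl oxygen and O4 as the start of the chain to O7 and H7. The right-hand side also holds two molecules: an epoxide and the acid. In the epoxide, C6, C9 and O7 make a three-membered ring. Three bonds are new on the right-hand side: C6-O7 and C9-O7, which close that ring, and H7-O8, in the hydroxyl group of the acid. Two are gone: O7-O4 and O7-H7. C6-C9 drops to a single bond, C3-O8 drops to a single bond, and O4-C3 rises to a double bond. The two reactions differ in one group, the one on C9. In the hydrogen member that group is a hydrogen; the alkene is ethene and the epoxide is oxirane. In the carbamoyl member it is a carbamoyl group. It stands directly on C9, an atom whose bonds change, on the left-hand side as on the right-hand side, where C9 is a ring atom of the epoxide.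

The structures of reactants and products were optimised once, at B3LYP-D3(BJ)/def2-SVP, and both levels use them; two reaction energies within 1.0 kcal/mol of each other are too close to call; otherwise the more negative one is named as the lower; gas phase and electronic energy are common to the four reaction energies; both reaction energies are defined alike: the difference between the separate, relaxed molecules of the two sides, with the left-hand side subtracted. The reaction energies at M06-2X/def2-TZVP are -53.4 kcal/mol (the hydrogen member) and -55.2 kcal/mol (the carbamoyl member), so that the carbamoyl member lies 1.8 kcal/mol lower. At ωB97M-V/def2-TZVP the reaction energy of the hydrogen member is -49.3 kcal/mol and that of the carbamoyl member -51.5 kcal/mol; the difference comes to 2.2 kcal/mol, and the lower value belongs to the carbamoyl member. The difference, the carbamoyl member's reaction energy less the hydrogen member's, is what a formal exchange would cost or give: the carbamoyl member's reaction forwards together with the hydrogen member's backwards. Between M06-2X/def2-TZVP and ωB97M-V/def2-TZVP the shifts in reaction energy are +4.1 kcal/mol for the hydrogen member, +3.7 kcal/mol for the carbamoyl member; that takes the difference from -1.8 kcal/mol to -2.2 kcal/mol: a change of 0.4 kcal/mol. From 412 reactions of this class 570 pairs were formed and counted: a pair's difference changes by a median of 0.1 kcal/mol, against 3.1 kcal/mol for a reaction energy alone, both as sizes; in eight pairs out of ten the change is 0.4 kcal/mol or less; a lower member can be named at M06-2X/def2-TZVP in 315 pairs: at ωB97M-V/def2-TZVP the same member is lower in 292, the other in none, and the call is too close in 23; this pair is part of that count. If the pair is a new one of this class, carry the difference at M06-2X/def2-TZVP over unchanged; eight times out of ten the difference at ωB97M-V/def2-TZVP lies within 0.4 kcal/mol of that; in 292 of the 315 ranked pairs the lower member stays the same; for a single reaction energy the median shift is 3.1 kcal/mol, two times the difference's 0.1 kcal/mol or more; the counts compare one setting with the other and give no verdict on either level. In this pair the difference changes by 0.4 kcal/mol, within the rule's 0.4 kcal/mol; at M06-2X/def2-TZVP as at ωB97M-V/def2-TZVP, the lower reaction energy belongs to the carbamoyl member.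

How often such an estimate holds was counted on some computed cases of the class; for further cases it may hold less often.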